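Start with what sits on the atoms that react. In the ketene `O=[C:2]=[CH:4]Cl`, C2 is the central carbon, double-bonded to oxygen on one side and to C4 on the other, and C4 carries one chlorine and one hydrogen. In the alkene `CCO[CH:3]=[CH2:6]`, C3 carries an ethoxy group and one hydrogen, and C6 is a methylene end. Now read the whole change from left to right: `O=[C:2]=[CH:4]Cl.CCO[CH:3]=[CH2:6]>>CCO[C@@H:3]1[C:2](=O)[C@@H:4](Cl)[CH2:6]1`. The step drawn here, read from left to right, is a [2+2] cycloaddition of a ketene with an alkene to a cyclobutanone.

Which atoms end up joined? Follow the labels across the arrow. C4, the chlorine-bearing end of the ketene, is bonded in the product to C6, the methylene end of the alkene: C4-C6 forms. C2, the central carbon of the ketene, is bonded to C3, the carbon with the ethoxy group: C2-C3 forms. That makes two new bonds. What becomes of the double bonds between the reacting atoms? C4-C2 drops to a single bond, and C3-C6 drops to a single bond. The carbon-oxygen double bond on C2 is drawn on both sides of the arrow. Does anything leave? Nothing does: every atom of both molecules ends up in the one product.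

And what is new in that product? A four-membered ring of C2, C3, C6 and C4, with C2 as its ketone carbon, bonded to C3 with the ethoxy group and to C4 with the chlorine. Two stereocentres are drawn, at C3 and C4.

Geometries from B3LYP-D3(BJ)/def2-SVP; on them electronic energies in the gas phase, barriers from the separated molecules. This step's barrier is 16.3 kcal/mol at B3LYP-D3(BJ)/def2-SVP and 19.4 kcal/mol at B3LYP-D3(BJ)/def2-TZVP: it moves by +3.1 kcal/mol. For that change the class's median is +2.9 kcal/mol over 87 steps computed alike; eight of ten lie between +2.0 kcal/mol and +4.0 kcal/mol; this step lies inside that span. For a next step of this class computed alike: add the class's median to the barrier at B3LYP-D3(BJ)/def2-SVP and allow for 1.1 kcal/mol: in eight of ten or more of these steps the sum lay that near the barrier at B3LYP-D3(BJ)/def2-TZVP. For this step too the sum came within the allowance: 19.2 kcal/mol, 0.2 kcal/mol from its barrier at B3LYP-D3(BJ)/def2-TZVP; with nothing added the two barriers lie 3.1 kcal/mol apart; this step is itself among the 87 steps counted.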